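Let us begin at the reactant end of the path, with two molecules on the board. One is `C[C:7]#[N+:8][S-:5]`: C7 carries a methyl group and is triply bonded to N8, and N8 is bonded to S5, with a formal positive charge on N8 and a formal negative charge on S5. The other is `CO[CH:4]=[CH2:1]`: C4 carries a methoxy group and is double-bonded to C1, a methylene end.

What has to happen to reach `CO[C@H:4]1[C:7](C)=[N:8][S:5][CH2:1]1`? Read the product and you find a five-membered ring. Now walk round it with me: C7 still carries its methyl group and is double-bonded to N8, N8 is bonded to S5, S5 to C1, C1 to C4, and C4, with its methoxy group, closes the circle back to C7. The formal charges of the linear partner are gone. Count the changes, then. Two bonds form, C7-C4 and S5-C1. C4-C1 drops to a single bond, and C7-N8 drops to a double bond.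

Four things are open for you. Where along the path does the transition state lie? Do the two new bonds change together or one after the other? How many stages does the path have? And how high is the barrier?

Two conventions come in at this point. What follows is electronic energy at B3LYP-D3(BJ)/def2-SVP in the gas phase wherever nothing else is named, with each barrier counted from the complex of the two partners. Also, bond orders are Wiberg bond orders in the IAO basis and charges are IAO charges.

Look now at the atoms that are to be joined, C7 with C4 and S5 with C1. 3% into the stretch of the path in which the bonds change, the electronic energy at B3LYP-D3(BJ)/def2-SVP in the gas phase stands at 8.5 kcal/mol above the complex of the two partners; C7-C4 is 2.60 Å long (bond order 0.05), S5-C1 is 2.93 Å long (0.06).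

Go on along the path, and keep your eye on the same two distances and their bond orders. 38% into that stretch the energy stands at 16.5 kcal/mol; C7-C4 is 2.16 Å long (bond order 0.33), S5-C1 is 2.68 Å long (0.30).

Where does the transition state lie? The transition state lies at 38% of the stretch of the path in which the bonds change, and judged by how far the bond changes have come, the transition state is early.

Now take the two new bonds and ask about their timing: do they change together or one after the other? C7-C4 reaches half of its change at 47% of the stretch of the path in which the bonds change, and S5-C1 reaches half of its change at 51% of that stretch.

How many stages are there, then? The path runs in one stage.

That leaves the height of the pass, the question we kept for the end. The step has a 16.5 kcal/mol barrier in electronic energy above the complex of the two partners at B3LYP-D3(BJ)/def2-SVP in the gas phase. Beside it stands a 19.8 kcal/mol barrier in electronic energy above the complex of the two partners at ωB97M-V/def2-TZVP//B3LYP-D3(BJ)/def2-SVP in the gas phase.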